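`C=[N:4][N:7](C)[N:8](O)[CH3:3]`

Drawn out, the reactant is a chain of three nitrogen atoms. N4 carries a methylene end through a double bond, N7 carries a methyl group, and N8 carries both a hydroxyl group and the methyl carbon C3. The case under discussion is the step `C=[N:4][N:7](C)[N:8](O)[CH3:3]>>C=[N:4][CH3:3].C/[N:7]=[N:8]/O`. Reading the two sides, C3-N4 forms, C3-N8 breaks, N7-N4 breaks, and N8-N7 rises to a double bond. The reacting atoms C3, N4, N7 and N8 make up a ring of four atoms at the transition state.

The forecaster judged a methyl shift through such a ring to be intrinsically difficult. It reasoned that a methyl group has no orbital able to bridge two centres comfortably. It argued that the weak N7-N4 single bond and the new nitrogen-nitrogen double bond should lower the cost only somewhat. The forecaster expected C3-N8 to stretch first, with C3-N4 made later and N7-N4 released at the close. It reasoned that a cleavage so far ahead of the bond formation would give a path in two stages, detachment of the methyl group and then its capture with fragmentation. It concluded that the transition state should lie roughly midway between reactant and products.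

Before the path can be followed, two conventions need stating. Barriers are counted from the minimum at the reactant end of the path; unless something else is named they are given in electronic energy, in the gas phase, at B3LYP-D3(BJ)/def2-SVP. Bond orders are Wiberg bond orders in the IAO basis and charges are IAO charges.

Where does the transition state lie? The transition state comes at 35% of the stretch of the path in which the bonds change. On position, the blind forecast that the transition state would be central does not hold: judged by how far the bond changes have come at the transition state, 36% on average (under 40% early, over 60% late), the transition state is early; the per cent of the stretch says where it lies on the way, which is another measure. For the climb to this transition state the calculation gives a 73.0 kcal/mol barrier in electronic energy above the minimum at the reactant end of the path at ωB97M-V/def2-TZVP//B3LYP-D3(BJ)/def2-SVP in the gas phase, alongside a 65.2 kcal/mol barrier in electronic energy above the minimum at the reactant end of the path at B3LYP-D3(BJ)/def2-SVP in the gas phase. The blind forecast of 46.0 kcal/mol for the barrier in electronic energy above the minimum at the reactant end of the path at B3LYP-D3(BJ)/def2-SVP in the gas phase came out 19.2 kcal/mol too low.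

The bonds to look at now are C3-N4, C3-N8 and N7-N4. At 51% of the stretch of the path in which the bonds change the electronic energy at B3LYP-D3(BJ)/def2-SVP in the gas phase is 56.3 kcal/mol above the minimum at the reactant end of the path, with C3-N4 at 1.77 Å (bond order 0.78), C3-N8 at 2.37 Å (0.12), N7-N4 at 1.47 Å (0.90).

Do the bonds change together or one after the other? Along the path N7-N4 lags behind C3-N4. C3-N4 is half changed at 38% of the stretch of the path in which the bonds change, and N7-N4 is half changed at 78% of that stretch. Concerning the two bonds at C3, the blind forecast that C3-N8 would change before C3-N4 along the path has the numbers leaning in its favour: the bond orders given above put C3-N8 ahead, though not by enough on every measure for a firm call. The forecast that the path would run in two stages does not hold: the path runs in one stage.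

Attention now turns to N7-N4. At 99% of the stretch of the path in which the bonds change the electronic energy at B3LYP-D3(BJ)/def2-SVP in the gas phase is 2.0 kcal/mol above the minimum at the reactant end of the path, with C3-N4 at 1.45 Å (bond order 1.02), C3-N8 at 2.64 Å (0.01), N7-N4 at 2.06 Å (0.13). At 99% of that stretch the path is not yet at its end: the energy there lies 26.2 kcal/mol above the minimum at the product end of the path. The step has a -24.2 kcal/mol reaction energy in electronic energy between the minima at the two ends of the path at B3LYP-D3(BJ)/def2-SVP in the gas phase.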